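`C[C:2](=O)[OH:7].C/[CH:1]=[CH:6]\N`

The bonds to be made and broken lie among C2, C6, C1 and O7 in `C[C:2](=O)[OH:7].C/[CH:1]=[CH:6]\N>>C[C:2](=O)[C@@H:6](N)[C@@H:1](C)[OH:7]`. In this step, as in every member of its class, a carbon-carbon bond forms, a carbon-oxygen bond forms, a carbon-oxygen bond breaks and a carbon-carbon double bond becomes a single bond; the members are steps that start from two molecules, all from a public data set and recomputed here. Membership goes by the changing bonds and by which of them share an atom, not by what else the molecules bear; the largest member has 10 non-hydrogen atoms. C2-C6 and O7-C1 are the two new bonds, C2-O7 breaks, and C6-C1 drops to a single bond. On the left stand two small molecules. One is acetic acid, where C2 is the carboxyl carbon, bearing a methyl group, the carbonyl oxygen and the hydroxyl oxygen O7. The other is a three-carbon alkene with a primary amino group on one end of its double bond. C6 bears that amino group and one hydrogen, while C1 bears a methyl group and one hydrogen, and the amino and methyl groups are drawn on the same side of the double bond. At the saddle point the reacting atoms C2, C6, C1 and O7 form a ring of four atoms. The product is an open-chain amino alcohol that also carries a ketone. C2 is now the ketone carbon, joined to its methyl group and to C6. C6 holds the amino group, one hydrogen and the new acetyl group, and C1 holds the methyl group, one hydrogen and the new hydroxyl group. Both C6 and C1 are drawn as stereocentres. Counted from the separated molecules: electronic energies, gas phase, geometries from B3LYP-D3(BJ)/def2-SVP throughout. -3.0 kcal/mol: by so much this step's barrier moves from M06-2X/def2-TZVP, 62.4 kcal/mol, to ωB97M-V/def2-TZVP, 59.4 kcal/mol. In its class, 179 steps computed alike, the same change comes to -2.8 kcal/mol in the median and to between -4.1 kcal/mol and -1.7 kcal/mol in eight of ten: this step lies inside that span. The barrier at ωB97M-V/def2-TZVP of a next step computed alike is estimated by its barrier at M06-2X/def2-TZVP with the class's median added, give or take 1.3 kcal/mol: of the steps counted, eight of ten or more bear that out. If nothing is added, this step's barrier at M06-2X/def2-TZVP is 3.0 kcal/mol off the one at ωB97M-V/def2-TZVP; the class's median added gives a sum of 59.6 kcal/mol, 0.2 kcal/mol away: within the allowance. This step belongs to the 179 steps counted.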